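The first thought on seeing `O=C1CC[N+:3](=[CH2:1])[N-:2]1.CCC(=O)/[CH:6]=[CH:8]\C>>CCC(=O)[C@H:6]1[CH2:1][N:3]2CCC(=O)[N:2]2[C@H:8]1C` is of a five-membered ring with a plus and a minus on two neighbouring nitrogens, facing a carbon-carbon double bond. As drawn, from left to right, this step is a 1,3-dipolar cycloaddition of an azomethine imine to an alkene. Partner A is `[CH2:1]=[N+:3]1CCC(=O)[N-:2]1`, which bears C1, N2 and N3, and partner B is `C/[CH:8]=[CH:6]\C(=O)CC`, which bears C6 and C8.

Read it like any drawing of a substrate. In partner A, C1 is a methylene end, doubly bonded to N3. N3 is bonded to N2, and N2 carries the negative charge and sits next to the ring carbonyl. The ring carbonyl and the two ring methylene groups are bystanders in the drawing, with no bond to them changing. In partner B, C6 bears the propanoyl group and C8 bears a methyl group, and those two groups stand cis across the double bond. The ketone of partner B stays a ketone in the product. Two bonds form, C1-C6 and N2-C8, so a new ring closes through C1, N3, N2, C8 and C6. C1-N3 drops to a single bond, and C6-C8 drops to a single bond. The product is two rings sharing the bond between the two nitrogens.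

The forecaster expected both new bonds to form in the same transition state, but unequally. The forecaster reasoned that C1 and C6 would be two well-matched centres, so C1-C6 should be the shorter bond. The forecaster expected N2-C8 to lag at a carbon already carrying a methyl group. The forecaster thought that the Z alkene and the weak activation from a simple ketone would push the barrier up. It also reasoned that the complex of the two partners would be a stabilised starting point for the climb. The forecaster concluded that both bonds would be long but clearly engaged, and that the transition state should be central.

Now the calculation, and the height of the climb is what I want from it before anything else. What follows is enthalpy at ωB97M-V/def2-TZVP on geometries from B3LYP-D3(BJ)/def2-SVP in the gas phase, with each barrier counted from the complex of the two partners, wherever nothing else is named. The step has to clear a 14.5 kcal/mol barrier in enthalpy above the complex of the two partners at ωB97M-V/def2-TZVP//B3LYP-D3(BJ)/def2-SVP in the gas phase. The blind forecast of 17.5 kcal/mol for the barrier in enthalpy above the complex of the two partners at ωB97M-V/def2-TZVP//B3LYP-D3(BJ)/def2-SVP in the gas phase turned out 3.0 kcal/mol too high. For the whole step the calculation reports a reaction energy of -29.5 kcal/mol in enthalpy between the minima at the two ends of the path at ωB97M-V/def2-TZVP//B3LYP-D3(BJ)/def2-SVP in the gas phase.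

Next I want to know what the climb pays for. The electronic distortion energy of partner A at B3LYP-D3(BJ)/def2-SVP in the gas phase, 12.7 kcal/mol, is smaller than that of partner B, 14.9 kcal/mol. Set against that distortion stands an electronic interaction energy of -26.5 kcal/mol between the two distorted partners at the transition state at B3LYP-D3(BJ)/def2-SVP in the gas phase. The frontier orbitals across the two partners come with a gap of 4.7 eV from the HOMO of partner A to the LUMO of partner B at B3LYP-D3(BJ)/def2-SVP and a gap of 4.9 eV from the HOMO of partner B to the LUMO of partner A at B3LYP-D3(BJ)/def2-SVP.

Now the transition state itself. It is endo, with the ketone carbonyl of partner B s-cis to the C6-C8 double bond, and it has a single imaginary frequency of 366i cm-1. The path runs in one stage. The optimised structure has a C1-C6 distance of 2.19 Å at the transition state. The forecast of 2.15 Å for C1-C6 turned out 0.04 Å too short, which counts as a hit. The other new bond shows an N2-C8 distance of 2.09 Å. The forecast of 2.40 Å for N2-C8 turned out 0.31 Å too long. The guess that C1-C6 would be the shorter bond does not hold. For comparison, the product carries a C1-C6 distance of 1.55 Å at the product end of the path and an N2-C8 distance of 1.44 Å.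

One more question about the saddle point concerns its motion. In the imaginary mode, C1-C6 makes up 60% of the stretching of the two forming bonds in the imaginary mode, and N2-C8 makes up 40% of the stretching of the two forming bonds in the imaginary mode.

Then comes the question anyone drawing arrows asks of this structure: how far have the bonds come? The charges are IAO charges and the bond orders are of Wiberg's kind, in the IAO basis, at B3LYP-D3(BJ)/def2-SVP. The two new bonds show a bond order of 0.37 for C1-C6 at the transition state and a bond order of 0.41 for N2-C8. The old double bonds of the two partners show a bond order of 1.39 for C1-N3 and a bond order of 1.35 for C6-C8. The partners also trade charge at this point: partner A has given up 0.07 e of charge at the transition state, and partner B has taken up 0.07 e of charge at the transition state. N2-C8 and C1-C6 are about equally far along at the transition state, with a synchronicity of 0.95 at the transition state. On average the two forming bonds stand at 39% of their change in bond order at the transition state. The blind forecast that the transition state would be central does not hold: the transition state is early.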